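Note to self: one saddle point, several correct numbers for its barrier. The reaction as drawn: `c1(cn(cn1)-c1ccc(cc1)C(c1[nH][c:7]([O-:9])nc1C)=O)C.C[CH2:1][Br:8]>>[c:7]1([nH]c(c(C)n1)C(=O)c1ccc(cc1)-n1cc(nc1)C)[O:9][CH2:1]C.[Br-:8]`.

Reacting atoms come first. In the substrate, O9 carries the formal negative charge and is bonded to C7, a ring carbon. C7 has two ring nitrogens as neighbours, one bearing a hydrogen and the other bare. The ring carbon next to the hydrogen-bearing nitrogen carries a ketone carbonyl, and the ring carbon next to the bare nitrogen carries a methyl group. The ketone links on to a benzene ring, which has a methylated imidazole ring at its para position. In the bromoethane, C1 is a methylene carbon bearing a methyl group and Br8. Between the two sides O9-C1 forms and C1-Br8 breaks. In the product O9 bears the ethyl group and Br8 stands alone as bromide.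

As drawn, the step is a substitution of halide by an aryloxide.

How high is the barrier of this step? In which kind of energy is that height given, and from where is it counted?

Gas-phase electronic energy is meant, counted from the separated molecules, save where noted. The neural network potential OrbMol v2 yielded both energies and geometries. On that footing this step has a 6.5 kcal/mol barrier in electronic energy above the isolated molecules. The path was traced from a single starting conformer.

Next comes free energy, with its own treatment of the low modes. For later me: the treatment after Grimme places the entropy of each vibration between that of a harmonic oscillator and that of a free rotor, closer to the rotor the softer the vibration, while zero-point energy and enthalpy stay harmonic. Free energy (low modes treated after Grimme, 1 atm and 298 K) in place of electronic energy lifts the barrier counted from the separated molecules by 13.0 kcal/mol. The step then has a 19.5 kcal/mol barrier in free energy above the isolated molecules.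

Now the other question: from where is the barrier counted, the two partners apart or the two partners in contact? Counting from the two partners' complex instead of the separate molecules puts 11.4 kcal/mol on the electronic barrier. The same saddle point then carries a 17.9 kcal/mol barrier in electronic energy above the partners' complex. In free energy it carries a 19.0 kcal/mol barrier in free energy above the complex of the two partners. The potential aims to copy ωB97M-V in def2-TZVPD.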